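`C=C/[CH:7]=[CH:4]\[CH:2]=[CH:9]/[CH2:8]OC(C)(C)C>>C=C[CH2:7]/[CH:4]=[CH:2]\[CH:9]=[CH:8]\OC(C)(C)C`

`C=C/[CH:7]=[CH:4]\[CH:2]=[CH:9]/[CH2:8]C1CCC1>>C=C[CH2:7]/[CH:4]=[CH:2]\[CH:9]=[CH:8]\C1CCC1`

Read from left to right, both reactions drawn here are of one class: each is a [1,5]-sigmatropic hydrogen shift.

Same in both: an open chain of seven carbons with three conjugated double bonds. It starts with a vinyl group, continues through C7-C4 and C2-C9, and ends at a saturated carbon, C8, which carries H8. The vinyl group stays as drawn on both sides of the arrow.

The reacting core is also shared by the tert-butoxy member and the cyclobutyl member. H8 moves along the chain from C8 to C7, so H8-C8 breaks and H8-C7 forms. C4-C7 drops to a single bond. C9-C2 drops to a single bond. C2-C4 rises to a double bond. C8-C9 rises to a double bond.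

One group is changed, the one on C8. In the tert-butoxy member, C8 is bonded to an oxygen, and that oxygen carries a tert-butyl group. In the cyclobutyl member, the group is a saturated ring of four carbons, attached through one ring carbon. Note for later: in both cases the group sits directly on a reacting atom, the carbon that gives up H8.

Each product is a conjugated diene running from C4 to C8, with the group on its end carbon, C8. A methylene, C7, links this diene to the vinyl group.

A barrier means, for both members, the height above the reactant at its lowest located minimum; no lower barrier is named where the two lie within 1.0 kcal/mol; every barrier below is an electronic energy in the gas phase; no structure is optimised anew for either level: the geometries are those of B3LYP-D3(BJ)/def2-SVP.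

For the tert-butoxy member the barrier at B3LYP-D3(BJ)/def2-SVP is 33.3 kcal/mol, for the cyclobutyl member it is 39.7 kcal/mol, a gap of 6.4 kcal/mol with the tert-butoxy member as the lower.

At ωB97M-V/def2-TZVP the barrier is 36.0 kcal/mol for the tert-butoxy member and 41.9 kcal/mol for the cyclobutyl member; the tert-butoxy member's is the lower by 5.9 kcal/mol.

From B3LYP-D3(BJ)/def2-SVP to ωB97M-V/def2-TZVP the tert-butoxy member's barrier moves by +2.7 kcal/mol and the cyclobutyl member's by +2.2 kcal/mol; taken as the cyclobutyl member's barrier less the tert-butoxy member's, the gap is +6.4 kcal/mol at B3LYP-D3(BJ)/def2-SVP and +5.9 kcal/mol at ωB97M-V/def2-TZVP, a move of 0.5 kcal/mol.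

For the 243 pairs counted in this class, which 139 reactions make up, 2.5 kcal/mol is the median size of a barrier's move and 0.6 kcal/mol that of a gap's; eight of ten gaps move by 1.0 kcal/mol or less; 113 of the pairs have a gap that is called at B3LYP-D3(BJ)/def2-SVP: at ωB97M-V/def2-TZVP the order is kept in 89 of these, turned round in none and too close to call in 24; this pair is one of those counted.

When a further pair of the class is taken up, the estimate of the gap at ωB97M-V/def2-TZVP is the gap at B3LYP-D3(BJ)/def2-SVP, to within 1.0 kcal/mol in eight cases of ten; a single barrier is another matter: its median move, 2.5 kcal/mol, is at least twice the gap's, 0.6 kcal/mol; how true either level is lies outside these numbers.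

Here the gap moves by 0.5 kcal/mol, which is within the allowance of 1.0 kcal/mol; the tert-butoxy member has the lower barrier at B3LYP-D3(BJ)/def2-SVP and at ωB97M-V/def2-TZVP alike: the order holds.

How often such an estimate holds was counted on some computed cases of the class; for further cases it may hold less often.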